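The bonds to be made and broken stand in the reaction `C=[C:7](C)[CH:1](O)[NH:5][CH:6]=[O:2]>>[O+:2]#[C-:6].[H]/[N:5]=[CH:1]/O.C=[CH:7]C`: C7-H6 forms, while C6-H6, C1-C7 and N5-C6 break. The hydrogen H6 thus passes from C6 to C7. C1 carries the hydroxyl group as well as N5, and C1-N5 rises to a double bond. C6-O2 is drawn double in the reactant and triple in `[C-]#[O+]`. One molecule, `C=C(C)C(O)NC=O`, thus comes apart into three: `[C-]#[O+]`, `[H]/N=C/O` and `C=CC`.

The saddle point of this change and the minima on both sides of it were optimised at B3LYP-D3(BJ)/def2-SVP in the gas phase. In the optimised saddle point, five of the six named atoms form a ring, and a bond that changes lies outside it. Every other level named below is a single point on those geometries. The comparison that follows concerns this saddle point and these levels alone. Two questions are open. How high does the saddle point stand above the minimum on the reactant side at each level? And how far apart do the levels place that number?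

For what follows, the level is B3LYP-D3(BJ)/def2-SVP in the gas phase and the energies are given in electronic energy, unless something else is named; a barrier is counted from the minimum at the reactant end of the path. On the optimised geometries the calculation gives a barrier in electronic energy above the minimum at the reactant end of the path at B3LYP-D3(BJ)/def2-SVP in the gas phase that comes to 80.8 kcal/mol. The single point that leaves out the dispersion term comes next, with a barrier in electronic energy above the minimum at the reactant end of the path at B3LYP/def2-SVP//B3LYP-D3(BJ)/def2-SVP in the gas phase that comes to 81.0 kcal/mol. A further single point yields a barrier in electronic energy above the minimum at the reactant end of the path at M06-2X/def2-TZVP//B3LYP-D3(BJ)/def2-SVP in the gas phase that comes to 85.9 kcal/mol. The remaining single point brings a barrier in electronic energy above the minimum at the reactant end of the path at ωB97M-V/def2-TZVP//B3LYP-D3(BJ)/def2-SVP in the gas phase that comes to 85.8 kcal/mol.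

Now the two ends of the path, taken in the same order of levels. The level of the optimisation has a 24.5 kcal/mol reaction energy in electronic energy between the minima at the two ends of the path at B3LYP-D3(BJ)/def2-SVP in the gas phase. The single point that leaves out the dispersion term has a 21.7 kcal/mol reaction energy in electronic energy between the minima at the two ends of the path at B3LYP/def2-SVP//B3LYP-D3(BJ)/def2-SVP in the gas phase. Next stands a 21.1 kcal/mol reaction energy in electronic energy between the minima at the two ends of the path at M06-2X/def2-TZVP//B3LYP-D3(BJ)/def2-SVP in the gas phase. The remaining single point closes the set with an 18.8 kcal/mol reaction energy in electronic energy between the minima at the two ends of the path at ωB97M-V/def2-TZVP//B3LYP-D3(BJ)/def2-SVP in the gas phase.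

How large is each shift against the level of the optimisation? The dispersion term comes first, as a contribution of its own: at B3LYP-D3(BJ)/def2-SVP, in electronic energy, the D3(BJ) dispersion term moves the barrier, counted from the minimum at the reactant end of the path, by 0.2 kcal/mol, which counts as about the same. Taking the next single point, in electronic energy in the gas phase, the change from B3LYP-D3(BJ)/def2-SVP to M06-2X/def2-TZVP//B3LYP-D3(BJ)/def2-SVP raises the barrier, counted from the minimum at the reactant end of the path, by 5.1 kcal/mol. And for the remaining single point, in electronic energy in the gas phase, the change from B3LYP-D3(BJ)/def2-SVP to ωB97M-V/def2-TZVP//B3LYP-D3(BJ)/def2-SVP raises the barrier, counted from the minimum at the reactant end of the path, by 5.0 kcal/mol.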